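`C=[C:2]=[N:6][C:1]1(C)[N:3]=[C:8]1[O:9]N`

Let us start with the bonds. C2-O9 forms, while C1-N3 breaks and O9-C8 breaks. We write the reactant as `C=[C:2]=[N:6][C:1]1(C)[N:3]=[C:8]1[O:9]N` and the product as `C=[C:2](/[N:6]=[C:1](/C)[C:8]#[N:3])[O:9]N`, and we read the rest off the drawings.

In the reactant, C1, N3 and C8 make a three-membered ring. C1 also carries a methyl group and N6, and N6 is doubly bonded to C2, which bears a terminal methylene group. C8 holds O9, and O9 carries an amino group. In the product the small ring is gone. C2-N6 drops to a single bond, C1-N6 rises to a double bond, and C8-N3 is drawn as the triple bond of a cyano group on C1. The oxygen with its amino group now stands on C2.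

So the aminooxy group travels from C8 to C2, and the ring opens in the same step. At the saddle point the reacting atoms form a ring of six atoms.

What do we want to know? How high is the saddle point above the reactant minimum? And how does that number depend on the level at which we evaluate it, when the geometries stay those of one optimisation?

Before any energy goes on the board, we fix our convention: the level is B3LYP-D3(BJ)/def2-SVP in the gas phase and the energies are given in electronic energy, unless something else is named; a barrier is counted from the minimum at the reactant end of the path.

For the climb, the calculation finds a barrier of 23.7 kcal/mol in electronic energy above the minimum at the reactant end of the path at B3LYP-D3(BJ)/def2-SVP in the gas phase. Across the whole step we get a reaction energy of -41.9 kcal/mol in electronic energy between the minima at the two ends of the path at B3LYP-D3(BJ)/def2-SVP in the gas phase.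

Now we move along the board to the second entry. There we have a barrier of 25.2 kcal/mol in electronic energy above the minimum at the reactant end of the path at B3LYP/def2-SVP//B3LYP-D3(BJ)/def2-SVP in the gas phase. Seen from the other side, at B3LYP-D3(BJ)/def2-SVP, in electronic energy, the D3(BJ) dispersion term lowers the barrier, counted from the minimum at the reactant end of the path, by 1.6 kcal/mol. The two ends of the path are then separated by a reaction energy of -41.3 kcal/mol in electronic energy between the minima at the two ends of the path at B3LYP/def2-SVP//B3LYP-D3(BJ)/def2-SVP in the gas phase.

Then comes the third entry. Here we write down a barrier of 34.8 kcal/mol in electronic energy above the minimum at the reactant end of the path at M06-2X/def2-TZVP//B3LYP-D3(BJ)/def2-SVP in the gas phase, and for the step as a whole a reaction energy of -37.4 kcal/mol in electronic energy between the minima at the two ends of the path at M06-2X/def2-TZVP//B3LYP-D3(BJ)/def2-SVP in the gas phase. To set the two barriers side by side, in electronic energy in the gas phase, the change from B3LYP-D3(BJ)/def2-SVP to M06-2X/def2-TZVP//B3LYP-D3(BJ)/def2-SVP raises the barrier, counted from the minimum at the reactant end of the path, by 11.1 kcal/mol.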